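`C[C@H:2]1[CH:9]=[C:6](c2ccccc2Cl)[CH2:5][C:7]1=[O:4]`

I start with the drawing. The ketone ring has five members. C7 is the carbonyl carbon, double-bonded to O4. On one side of it stands C2, which carries a methyl group. On the other side stands C5, a plain methylene. C6 carries an aryl ring with an ortho chlorine, and C6 is double-bonded to C9.

The reaction as drawn is `C[C@H:2]1[CH:9]=[C:6](c2ccccc2Cl)[CH2:5][C:7]1=[O:4]>>C/[CH:2]=[CH:9]\[C:6](c1ccccc1Cl)=[CH2:5].[C-:7]#[O+:4]`.

As drawn, from left to right, this step is a cheletropic loss of carbon monoxide from a cyclic ketone to a diene.

I read off the changes. C2-C7 and C5-C7 break. C2-C9 rises to a double bond. C6-C5 rises to a double bond. C9-C6 drops to a single bond. C7 leaves with O4, and C7-O4 rises to a triple bond.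

Before any number, I take up a blind forecast. The forecaster reasoned that C2-C7 and C5-C7 would stretch in one motion. It reasoned that C7 would have to rehybridize on its way out. It thought the methyl group and the aryl group would ease the barrier by stabilising pi character at their ends. For the whole step it expected a cost in electronic energy. The forecaster judged carbon monoxide a very stable fragment. It reasoned that two carbon-carbon sigma bonds would be traded for one carbon-oxygen pi bond and one carbon-carbon pi bond. It thought conjugation to the aryl group would trim that cost.

Now I need a height. What follows is electronic energy at ωB97M-V/def2-TZVP on geometries from B3LYP-D3(BJ)/def2-SVP in the gas phase wherever nothing else is named, with each barrier counted from the reactant at its lowest located minimum. For the saddle point I write down a 59.8 kcal/mol barrier in electronic energy above the reactant at its lowest located minimum at ωB97M-V/def2-TZVP//B3LYP-D3(BJ)/def2-SVP in the gas phase. The blind forecast of 48.0 kcal/mol for the barrier in electronic energy above the reactant at its lowest located minimum at ωB97M-V/def2-TZVP//B3LYP-D3(BJ)/def2-SVP in the gas phase was 11.8 kcal/mol too low.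

That is only one kind of energy, and I go on to the next. Zero-point energy is the vibrational energy a molecule keeps even at absolute zero. With that term in, I have a 57.3 kcal/mol barrier in electronic energy with zero-point energy above the reactant at its lowest located minimum at ωB97M-V/def2-TZVP//B3LYP-D3(BJ)/def2-SVP in the gas phase. Next I take enthalpy, and I get a 57.7 kcal/mol barrier in enthalpy above the reactant at its lowest located minimum at ωB97M-V/def2-TZVP//B3LYP-D3(BJ)/def2-SVP in the gas phase. Free energy comes next, with a 56.9 kcal/mol barrier in free energy (harmonic, 1 atm) above the reactant at its lowest located minimum at ωB97M-V/def2-TZVP//B3LYP-D3(BJ)/def2-SVP in the gas phase. At the other standard state I have a 56.9 kcal/mol barrier in free energy (harmonic, 1 M) above the reactant at its lowest located minimum at ωB97M-V/def2-TZVP//B3LYP-D3(BJ)/def2-SVP in the gas phase.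

Now I keep the geometries and change the level. On the geometries optimised at B3LYP-D3(BJ)/def2-SVP, the saddle point's and those of the minima on both sides, the barrier in electronic energy above the reactant at its lowest located minimum in the gas phase comes to 57.2 kcal/mol at B3LYP-D3(BJ)/def2-SVP, 55.0 kcal/mol at B3LYP-D3(BJ)/6-31G(d), 53.2 kcal/mol at B3LYP-D3(BJ)/def2-TZVP, 57.3 kcal/mol at M06-2X/6-311+G(d,p) and 59.8 kcal/mol at ωB97M-V/def2-TZVP.

Solvent comes last. Going from the gas phase to the SMD (solvation model based on density) continuum model of acetonitrile at B3LYP-D3(BJ)/def2-SVP, in electronic energy, raises the barrier, counted from the reactant at its lowest located minimum, by 2.9 kcal/mol. Changing the solvent, going from the gas phase to the SMD (solvation model based on density) continuum model of toluene at B3LYP-D3(BJ)/def2-SVP, in electronic energy, raises the barrier, counted from the reactant at its lowest located minimum, by 2.4 kcal/mol.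

Where does the step lead? The step has a reaction energy of 24.2 kcal/mol in electronic energy between the minima at the two ends of the path at ωB97M-V/def2-TZVP//B3LYP-D3(BJ)/def2-SVP in the gas phase. I also note a reaction energy of 26.2 kcal/mol in electronic energy between the separate, relaxed molecules of the two sides at ωB97M-V/def2-TZVP//B3LYP-D3(BJ)/def2-SVP in the gas phase. The blind forecast of 8.0 kcal/mol for the reaction energy in electronic energy between the separate, relaxed molecules of the two sides at ωB97M-V/def2-TZVP//B3LYP-D3(BJ)/def2-SVP in the gas phase was 18.2 kcal/mol too low.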